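One drawing is all there is at the start: `O=[N+]([O-])c1cccc([C:4]([C:2]2=[C:5]([CH3:8])CCC2)=[O:9])c1>>O=[N+]([O-])c1cccc(/[C:4](=[C:2]2\CCC[C:5]2=[CH2:8])[OH:9])c1`.

The forecaster thought of the atoms C8, C5, C2, C4 and O9 as one conjugated chain, with the double bonds shifting in concert as H8 crossed over. As drawn, from left to right, this step is a [1,5] sigmatropic shift of hydrogen from a methyl group, cis to the carbonyl group, to the oxygen of an enone or enal, giving a dienol.

What can be read off the drawing without any calculation? C8 is the methyl carbon on C5. C5 is doubly bonded to C2 in the ring, C2 carries the carbonyl carbon C4, and C4 bears O9 and a benzene ring with a nitro group. Between the two sides, H8-O9 forms and H8-C8 breaks. C8-C5 rises to a double bond and C5-C2 drops to a single bond. C2-C4 rises to a double bond and C4-O9 drops to a single bond.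

What would a reader of structures need to estimate next? The price of the move comes to mind, and the forecaster reasoned from the bonds at each end. The forecaster mistook the methyl group for an unactivated one and reasoned that its carbon-hydrogen bond would be strong, when in fact that bond is allylic and so weakened. The forecaster expected the lone pair on the carbonyl oxygen to be poorly oriented for taking up H8. The ring was expected to constrain the geometry somewhat. In the forecaster's view, such points should push the barrier up.

The place of the saddle point on the path was a separate question. The forecaster reasoned that the product would be less stable than the ketone because the strong carbonyl bond would be traded for an enol. The forecaster concluded that the step would be endothermic. The transition state should therefore be late. The forecaster pictured H8-C8 stretched well past its normal length and H8-O9 already fairly short.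

Each of these claims can be put to the test, but a height means nothing until its terms are settled: unless something else is named, an energy here is an electronic energy at ωB97M-V/def2-TZVP on geometries from B3LYP-D3(BJ)/def2-SVP in the gas phase and a barrier is counted from the reactant at its lowest located minimum. For this step the calculation gives a barrier that comes to 31.9 kcal/mol above the reactant at its lowest located minimum, in electronic energy at ωB97M-V/def2-TZVP//B3LYP-D3(BJ)/def2-SVP in the gas phase. The blind forecast of 38.0 kcal/mol for the barrier in electronic energy above the reactant at its lowest located minimum at ωB97M-V/def2-TZVP//B3LYP-D3(BJ)/def2-SVP in the gas phase was 6.1 kcal/mol too high.

How far apart do the two ends of the step lie? Next comes a reaction energy of 12.8 kcal/mol between the reactant and the product, each at its lowest located minimum, in electronic energy at ωB97M-V/def2-TZVP//B3LYP-D3(BJ)/def2-SVP in the gas phase.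

Then the geometry, one bond at a time, beginning with the bond that has to break. What is its length at the start? The optimised reactant has H8-C8 measuring 1.10 Å at the reactant end of the path. And at the saddle point? The structure there has H8-C8 measuring 1.39 Å at the transition state. The forecast of 1.40 Å for H8-C8 was 0.01 Å too long, which counts as a hit.

The oxygen side needs a reference as well, and the other end of the path supplies it, with H8-O9 measuring 0.97 Å at the product end of the path. The saddle point has H8-O9 measuring 1.25 Å at the transition state. The forecast of 1.22 Å for H8-O9 was 0.03 Å too short, which counts as a hit.

Distances say where the atoms are, and a sceptic still wants to know what the bonds are doing, so two terms need defining. By bond order is meant the Wiberg bond order in the IAO basis, by charge the IAO charge, at B3LYP-D3(BJ)/def2-SVP.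

Does charge move as H8 crosses? The calculation has H8 with a charge of 0.15 e at the reactant end of the path and H8 with a charge of 0.27 e at the transition state. At the carbon it is leaving, the same two points give C8 with a charge of -0.40 e at the reactant end of the path and C8 with a charge of -0.46 e at the transition state. At the oxygen receiving it, they give O9 with a charge of -0.42 e at the reactant end of the path and O9 with a charge of -0.44 e at the transition state.

What of the carbon skeleton between the two ends of the shift? On the methyl side the saddle point has C8-C5 with a bond order of 1.37 and C5-C2 with a bond order of 1.35. On the carbonyl side it has C2-C4 with a bond order of 1.35 and C4-O9 with a bond order of 1.37.

That leaves the two bonds to the moving hydrogen. The same structure has H8-C8 with a bond order of 0.43 and H8-O9 with a bond order of 0.42. How far has each come? H8-C8 has covered 55% of the way to its product bond order, and H8-O9 has covered 51% of the way to its product bond order. The two forming and breaking bonds have made 53% of their change in bond order on average. At the transition state, H8-C8 and H8-O9 are about equally far along. The saddle point also carries a synchronicity of 0.96 at the transition state.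

Does any intermediate interrupt the way across? The path runs in one stage.

Where, then, does the saddle point stand on the path? The blind forecast that the transition state would be late does not hold: the saddle point is central.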